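Notes to self, one ring closure. On seeing `CC(=O)/[CH:2]=[CH:5]/COC/[CH:6]=[CH:7]/[CH:1]=[CH2:8]>>CC(=O)[C@@H:2]1[CH2:8][CH:1]=[CH:7][C@H:6]2COC[C@H:5]21`, the forecaster thought of an intramolecular cycloaddition between the butadiene end and the enone double bond of `C=C/C=C/COC/C=C/C(C)=O`.

What the drawing alone says: the diene carbons are C6, C7, C1 and C8, and the alkene partner is C2 and C5, with the acetyl group on C2. An ether chain of three atoms joins C5 to C6. C6-C5 forms and C8-C2 forms. The product `CC(=O)[C@@H]1CC=C[C@H]2COC[C@H]21` has a five-membered ring with the oxygen in it, fused to a cyclohexene. The path followed here carries the shape word cis, and at its saddle point the acetyl carbonyl group is s-cis to the reacting C2-C5 double bond.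

Now the reasoning toward the lengths. The forecaster reasoned that the ether chain keeps C5 and C6 near each other from the start, so that their contact should be tight at the saddle point. It reasoned that the acetyl group polarises the alkene, that C5 would bond readily to C6, and that C2 would be slow to reach C8. The C8-C2 gap was therefore expected to be the wider of the two.

On the barrier, the forecaster argued that the ketone would make the climb cheaper than for a plain alkene. It thought that the tether would help as well, though closing the cis-fused small ring should cost something. The forecaster judged that the ring oxygen would let the chain wrap round cheaply.

On the position of the saddle point, the forecaster pictured forming bonds partly made and double bonds only partly given up. From that it guessed a central transition state.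

Over to the calculation, geometry before energy. The optimised saddle point has C6-C5 measuring 2.15 Å at the transition state. For this tethered contact, the forecast of 2.12 Å for C6-C5 is 0.03 Å shorter than the calculated value and counts as a hit. The other new bond shows up as C8-C2 measuring 2.33 Å. The forecast of 2.55 Å for C8-C2 is 0.22 Å longer than the calculated value. For reference, the ring bonds finish as C8-C2 measuring 1.54 Å at the product end of the path and C6-C5 measuring 1.55 Å.

A word on definitions: by bond order is meant the Wiberg bond order in the IAO basis, by charge the IAO charge, at B3LYP-D3(BJ)/def2-SVP. Among the bonds that only change order, the saddle point carries a C1-C7 bond order of 1.39 at the transition state and a C2-C5 bond order of 1.43. For the new bonds, the two forming bonds have made 35% of their change in bond order on average. Where that puts the saddle point on the path: the blind forecast that the transition state would be central does not hold: this is an early transition state.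

Energies need their convention: the level is M06-2X/def2-TZVP//B3LYP-D3(BJ)/def2-SVP in the gas phase and the energies are given in electronic energy with zero-point energy, unless something else is named; a barrier is counted from the reactant at its lowest located minimum. The whole step comes with a -30.3 kcal/mol reaction energy in electronic energy with zero-point energy between the separate, relaxed molecules of the two sides at M06-2X/def2-TZVP//B3LYP-D3(BJ)/def2-SVP in the gas phase. Note for later that going from the gas phase to the SMD (solvation model based on density) continuum model of toluene at B3LYP-D3(BJ)/def2-SVP, in electronic energy, moves the barrier, counted from the reactant at its lowest located minimum, by 0.6 kcal/mol, which counts as about the same. The climb itself is a barrier in electronic energy with zero-point energy above the reactant at its lowest located minimum at M06-2X/def2-TZVP//B3LYP-D3(BJ)/def2-SVP in the gas phase that comes to 23.7 kcal/mol. Against that number, the blind forecast of 23.5 kcal/mol for the barrier in electronic energy with zero-point energy above the reactant at its lowest located minimum at M06-2X/def2-TZVP//B3LYP-D3(BJ)/def2-SVP in the gas phase lies 0.2 kcal/mol under the calculated value and counts as a hit.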